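Let us read the board: `N1[C@@H:2]([C:8]#[N:4])[C@H:1]1[CH3:3]>>N1[CH:2]=[C:8]=[N:4][CH2:3][CH2:1]1`. On the left stands a three-membered ring made of C1, C2 and a nitrogen that carries one hydrogen. C1 bears a methyl group, C3, and H3 is one of the three hydrogens of that group. C2 bears a cyano group, with C8 triple-bonded to N4. Each ring carbon also carries one hydrogen of its own. On the right stands a ring of six atoms: that same nitrogen, C2, C8, N4, C3 and C1. C3 keeps its bond to C1 and has two hydrogens left, and C1 now holds the former H3 as well. C2, C8 and N4 are joined by two double bonds in a row.

The list of changes can be written down from the two drawings. Two bonds form, C1-H3 and C3-N4. Two bonds break, C3-H3 and C1-C2. C8-N4 is drawn triple on the left and double on the right, and C2-C8 is drawn single on the left and double on the right. The ring nitrogen keeps both of its bonds, to C1 and to C2, on each side of the arrow. That is how C1 and C2 stay in one ring when C1-C2 breaks.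

What would one expect from the structures alone? The forecaster reasoned that C3-H3 would be among the least willing bonds to break, with no base or radical initiator at hand. The forecaster argued that the rigid linear cyano group would have to bend into a small ring. The forecaster concluded that these two demands would set the barrier.

The sequence comes next. The forecaster expected C1-C2 to loosen early and leave C1 close to the methyl hydrogens. H3 should then shift from C3 to C1. Only when C3 has lost its hydrogen should it have the geometry and the orbital to reach across to N4. N4 should swing in as the cyano group bends. So C3-H3 should change earlier along the path than C3-N4. With the hydrogen transfer ahead of the ring closure through one saddle, the path should show two distinct stages. The forecaster expected the product to lie well above the reactant. Since that product should be high in energy and the heavy atoms should move a long way, the transition state should look like the product and be late.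

Now we turn to the calculation, and we fix our terms on the corner of the board. Unless something else is named, an energy here is an electronic energy at B3LYP-D3(BJ)/def2-SVP in the gas phase, and a barrier is counted from the minimum at the reactant end of the path. Charges are IAO charges and bond orders are Wiberg bond orders in the IAO basis.

We keep our eyes on the four bonds that form or break, and we ask where the atoms stand at the foot of the stretch. 1% into the stretch of the path in which the bonds change, the electronic energy at B3LYP-D3(BJ)/def2-SVP in the gas phase stands at 26.1 kcal/mol above the minimum at the reactant end of the path; C1-H3 is 2.13 Å long (bond order 0.01), C3-N4 is 2.96 Å long (0.01), C3-H3 is 1.11 Å long (0.94), C1-C2 is 1.79 Å long (0.76).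

Next we look at the same four bonds at the saddle point. Where does the transition state lie? The transition state lies at 36% of the stretch of the path in which the bonds change. Up there, 36% into the stretch of the path in which the bonds change, the electronic energy at B3LYP-D3(BJ)/def2-SVP in the gas phase stands at 83.4 kcal/mol above the minimum at the reactant end of the path; C1-H3 is 1.24 Å long (bond order 0.56), C3-N4 is 2.73 Å long (0.17), C3-H3 is 1.48 Å long (0.35), C1-C2 is 2.17 Å long (0.21). At 36% of that stretch the path is not yet at its end: the energy there lies 52.2 kcal/mol above the minimum at the product end of the path. The whole step carries a reaction energy in electronic energy between the minima at the two ends of the path at B3LYP-D3(BJ)/def2-SVP in the gas phase that comes to 31.2 kcal/mol.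

How high is the climb to the saddle point? The calculation gives a barrier of 83.4 kcal/mol in electronic energy above the minimum at the reactant end of the path at B3LYP-D3(BJ)/def2-SVP in the gas phase. Beside it stands a barrier of 90.7 kcal/mol in electronic energy above the minimum at the reactant end of the path at ωB97M-V/def2-TZVP//B3LYP-D3(BJ)/def2-SVP in the gas phase. The blind forecast of 70.0 kcal/mol for the barrier in electronic energy above the minimum at the reactant end of the path at B3LYP-D3(BJ)/def2-SVP in the gas phase lies 13.4 kcal/mol under the calculated value.

Let us set the bonds at the saddle point against one another. C1-C2 is further along than C1-H3 at the transition state, and C3-H3 and C1-H3 are about equally far along at the transition state. At the transition state, C1-H3 is further along than C3-N4, and at the transition state, C3-N4 is less advanced than C1-C2. For the place of the saddle point on the path, the blind forecast that the transition state would be late does not hold: judged by how far the bond changes have come, the transition state is central.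

Do the bonds change together or one after the other? Along the path C1-C2 changes before C3-N4, and along the path C3-N4 lags behind C1-H3. We mark the two breaking bonds on a line across the board: C1-C2 is half changed at 26% of the stretch of the path in which the bonds change, and C3-H3 is half changed at 34% of that stretch. The two new bonds get their marks on the same line: C1-H3 is half changed at 34% of that stretch, and C3-N4 is half changed at 74% of that stretch. On the sequence, the blind forecast that C3-H3 would change before C3-N4 along the path holds: along the path C3-H3 changes before C3-N4. The forecast that the path would run in two stages holds: the path runs in two stages through a single transition state, with no minimum between them.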